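What can be trusted before any number enters? The drawing. Take the isobutyl member, `CC(C)C[C:4]#[C:3][C:8](C)(C)[O:9][S:6]C>>CC(C)C[C:4]([S@:6](C)=[O:9])=[C:3]=[C:8](C)C`. C8 carries two methyl groups and O9; O9 is bonded to S6, and S6 bears one methyl group. C8 is joined to C3, and C3 is joined to C4 by a triple bond. C4 carries the group that varies. On the product side S6 is bonded to C4, S6-O9 has become a double bond, and C4, C3 and C8 form a chain with two double bonds. In all four members C4-S6 forms and C8-O9 breaks in the same step, and the reacting atoms C4, C3, C8, O9 and S6 form a ring of five atoms at the transition state.

What, then, differs? The group on C4, and nothing else. It stands directly on the carbon that takes up the new bond to sulfur, two bonds away from C8. In `C[S:6][O:9][C:8](C)(C)[C:3]#[C:4]CC(C)C` that group is an open chain, attached through a methylene carbon. The other three members carry a six-membered carbon ring on C4, and that groups them as drawn. The pentafluorophenyl member, `CSOC(C)(C)C#Cc1c(F)c(F)c(F)c(F)c1F`, has fluorine on all five remaining ring carbons. The 4-cyanophenyl member, `CSOC(C)(C)C#Cc1ccc(C#N)cc1`, has a cyano group on the ring atom opposite the point of attachment. The phenyl member, `CSOC(C)(C)C#Cc1ccccc1`, has hydrogen on all five.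

Does the group on C4 alter the height of the barrier, and does anything else alter with it? The drawing stops there. An energy needs its terms stated: energies are given in electronic energy at ωB97M-V/def2-TZVP//B3LYP-D3(BJ)/def2-SVP in the gas phase and a barrier is counted from the minimum at the reactant end of the path, unless something else is named. Set the open chain beside the ring with five fluorine atoms: the barrier in electronic energy above the minimum at the reactant end of the path at ωB97M-V/def2-TZVP//B3LYP-D3(BJ)/def2-SVP in the gas phase for the isobutyl member, 22.6 kcal/mol, and that for the pentafluorophenyl member, 23.1 kcal/mol, are about the same. Now the remaining two ring members: the barrier in electronic energy above the minimum at the reactant end of the path at ωB97M-V/def2-TZVP//B3LYP-D3(BJ)/def2-SVP in the gas phase for the 4-cyanophenyl member, 21.2 kcal/mol, and that for the phenyl member, 21.7 kcal/mol, are about the same. How wide is the whole field? The calculation spans a range of 1.9 kcal/mol between the lowest and the highest value of the barrier in electronic energy above the minimum at the reactant end of the path at ωB97M-V/def2-TZVP//B3LYP-D3(BJ)/def2-SVP in the gas phase in the series.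

Does the energy of the step itself change from member to member? A careful reader asks for it beside each barrier. The calculation finds a reaction energy of 1.2 kcal/mol in electronic energy between the minima at the two ends of the path at ωB97M-V/def2-TZVP//B3LYP-D3(BJ)/def2-SVP in the gas phase for the isobutyl member. Beside it stands a reaction energy of 0.5 kcal/mol in electronic energy between the minima at the two ends of the path at ωB97M-V/def2-TZVP//B3LYP-D3(BJ)/def2-SVP in the gas phase for the pentafluorophenyl member. Next comes a reaction energy of -0.6 kcal/mol in electronic energy between the minima at the two ends of the path at ωB97M-V/def2-TZVP//B3LYP-D3(BJ)/def2-SVP in the gas phase for the 4-cyanophenyl member. The fourth value is a reaction energy of -0.3 kcal/mol in electronic energy between the minima at the two ends of the path at ωB97M-V/def2-TZVP//B3LYP-D3(BJ)/def2-SVP in the gas phase for the phenyl member.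

Geometry is the next thing to ask about, and with it the bonds and the charges. For these, the bond orders are of Wiberg's kind, in the IAO basis and the charges are IAO charges, at B3LYP-D3(BJ)/def2-SVP. How long is the new bond at the transition state in each member? In rising order of the length of C4-S6 at the transition state: the isobutyl member, 2.38 Å, and the 4-cyanophenyl member, 2.39 Å, and the phenyl member, 2.39 Å, about the same; the pentafluorophenyl member, 2.43 Å. And the bond that breaks, C8-O9? In rising order of the length of C8-O9 at the transition state: the pentafluorophenyl member, 1.92 Å, and the 4-cyanophenyl member, 1.93 Å, about the same; the phenyl member, 1.97 Å; the isobutyl member, 2.01 Å.

A length is one measure; what does the change in bond order say? For the breaking bond, C8-O9 stands at 60% of its change in bond order at the transition state of the isobutyl member, and C8-O9 stands at 54% of its change in bond order at the transition state of the pentafluorophenyl member. In the two remaining members, C8-O9 stands at 54% of its change in bond order at the transition state of the 4-cyanophenyl member, and C8-O9 stands at 57% of its change in bond order at the transition state of the phenyl member. And the new bond? Here C4-S6 stands at 44% of its change in bond order at the transition state of the isobutyl member, and C4-S6 stands at 42% of its change in bond order at the transition state of the pentafluorophenyl member. The remaining two give this: C4-S6 stands at 43% of its change in bond order at the transition state of the 4-cyanophenyl member, and C4-S6 stands at 43% of its change in bond order at the transition state of the phenyl member.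

What charge does the oxygen carry at that point, with its bond to carbon in the course of breaking? The calculation has -0.70 e on O9 at the transition state of the isobutyl member and -0.67 e on O9 at the transition state of the pentafluorophenyl member. The other two members show -0.67 e on O9 at the transition state of the 4-cyanophenyl member and -0.69 e on O9 at the transition state of the phenyl member.

One last question concerns the place of the saddle point on the path as a whole. The transition state is central in all four members. By experiment this kind of rearrangement runs downhill, even where a calculation makes it uphill: in solution, propargylic sulfenates as a rule turn wholly into the allenyl sulfoxides.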